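`C[C@@:7]12C(C3CC3)=[CH:4][C@@H:3]([N:1]=[N:8]1)[N:10]=[N:2]2`

One position varies in this series: the alkene carbon bonded to C7. Five groups are tried there: cyclopropyl, ethyl, ethoxy, tert-butyl and (trimethylsilyl)methyl. Everything else stays fixed. I start by drawing the cyclopropyl member, `C[C@@:7]12C(C3CC3)=[CH:4][C@@H:3]([N:1]=[N:8]1)[N:10]=[N:2]2`. I read it slowly. C7 carries a methyl group and C3 carries a hydrogen. Three bridges of two atoms each join these two carbons: N8 and N1, then N2 and N10, then the alkene carbon with the group and C4.

Now the change itself, written out for the same member: `C[C@@:7]12C(C3CC3)=[CH:4][C@@H:3]([N:1]=[N:8]1)[N:10]=[N:2]2>>C[c:7]1c(C2CC2)[cH:4][cH:3][n:1][n:8]1.[N:10]#[N:2]`. Two bonds break, C7-N2 and N10-C3. N2 and N10 leave as `N#N`. What stays behind is one ring, `C[c:7]1[n:8][n:1][cH:3][cH:4]c1C1CC1`. C7-N8 and C3-N1 gain double-bond character there, and N1-N8 drops to a single bond. The other four members break the same two bonds as drawn.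

Next, what differs. I sort the groups by the atom that joins them to the ring. Ethoxy stands alone, `CCOC1=C[C@H]2N=N[C@]1(C)N=N2`: its oxygen is bonded to the ring carbon. The other four join through carbon. In ethyl, `CCC1=C[C@H]2N=N[C@]1(C)N=N2`, and in (trimethylsilyl)methyl, `C[Si](C)(C)CC1=C[C@H]2N=N[C@]1(C)N=N2`, that joining carbon is a methylene. It bears a methyl in the one and a silicon in the other. In cyclopropyl the joining carbon belongs to a three-membered ring. In tert-butyl, `CC(C)(C)C1=C[C@H]2N=N[C@]1(C)N=N2`, it bears three methyl groups.

Where does the group sit relative to the breaking bonds? Its ring carbon is one bond from C7 and two bonds from C3. The group stands on neither carbon that loses a nitrogen. C7 has the methyl and the group's ring carbon as neighbours, and C3 has the hydrogen and C4. So the two ends of the leaving unit have different surroundings.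

Three questions are open. How high is the climb to the transition state in each member? What other quantity changes from member to member? How evenly do C7-N2 and N10-C3 go?

I take the barriers now. The setting, unless another is named: electronic energy, ωB97M-V/def2-TZVP//B3LYP-D3(BJ)/def2-SVP, the gas phase; a barrier is measured from the reactant at its lowest located minimum. I begin with cyclopropyl and ethyl. The barrier in electronic energy above the reactant at its lowest located minimum at ωB97M-V/def2-TZVP//B3LYP-D3(BJ)/def2-SVP in the gas phase for the cyclopropyl member, 1.9 kcal/mol, and that for the ethyl member, 2.8 kcal/mol, are about the same. Then I set ethoxy beside tert-butyl. The barrier in electronic energy above the reactant at its lowest located minimum at ωB97M-V/def2-TZVP//B3LYP-D3(BJ)/def2-SVP in the gas phase for the ethoxy member, 3.2 kcal/mol, is higher than that for the tert-butyl member, 1.9 kcal/mol. That leaves (trimethylsilyl)methyl, and the calculation arrives at a 3.4 kcal/mol barrier in electronic energy above the reactant at its lowest located minimum at ωB97M-V/def2-TZVP//B3LYP-D3(BJ)/def2-SVP in the gas phase for the (trimethylsilyl)methyl member. Across the five I get a range of 1.5 kcal/mol between the lowest and the highest value of the barrier in electronic energy above the reactant at its lowest located minimum at ωB97M-V/def2-TZVP//B3LYP-D3(BJ)/def2-SVP in the gas phase in the series. Beside it stands a range of 1.7 kcal/mol between the lowest and the highest value of the barrier in electronic energy above the reactant at its lowest located minimum at B3LYP-D3(BJ)/def2-SVP in the gas phase in the series.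

One other quantity at a time. I start with the reaction energy, the whole way from the reactant to the ring and the dinitrogen. In rising order of the reaction energy in electronic energy between the separate, relaxed molecules of the two sides at ωB97M-V/def2-TZVP//B3LYP-D3(BJ)/def2-SVP in the gas phase: the ethoxy member, -63.4 kcal/mol; the (trimethylsilyl)methyl member, -61.8 kcal/mol, and the ethyl member, -61.1 kcal/mol, and the cyclopropyl member, -61.0 kcal/mol, about the same; the tert-butyl member, -59.8 kcal/mol.

Now I turn to the saddle point itself. The bond orders are of Wiberg's kind, in the IAO basis, at B3LYP-D3(BJ)/def2-SVP. How far have the breaking bonds come? The transition state is early in all five members. I go through the members one pair at a time. On average the two breaking bonds stand at 22% of their change in bond order at the transition state of the cyclopropyl member, and on average the two breaking bonds stand at 22% of their change in bond order at the transition state of the ethyl member. On average the two breaking bonds stand at 22% of their change in bond order at the transition state of the tert-butyl member, and on average the two breaking bonds stand at 22% of their change in bond order at the transition state of the (trimethylsilyl)methyl member. That leaves one more, on average the two breaking bonds stand at 21% of their change in bond order at the transition state of the ethoxy member.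

Then the lengths of the two bonds. C7-N2 at the transition state of the cyclopropyl member, 1.69 Å, and N10-C3, 1.68 Å, are about the same, and C7-N2 at the transition state of the ethyl member, 1.69 Å, and N10-C3, 1.67 Å, are about the same. C7-N2 at the transition state of the (trimethylsilyl)methyl member, 1.69 Å, and N10-C3, 1.68 Å, are about the same. C7-N2 at the transition state of the tert-butyl member, 1.70 Å, and N10-C3, 1.67 Å, are about the same. C7-N2 at the transition state of the ethoxy member, 1.68 Å, and N10-C3, 1.68 Å, are about the same.

One number per member says how evenly the two bonds change. I read a synchronicity of 0.99 at the transition state of the cyclopropyl member, a synchronicity of 0.98 at the transition state of the ethyl member and a synchronicity of 0.99 at the transition state of the (trimethylsilyl)methyl member. Next to these I put a synchronicity of 0.97 at the transition state of the tert-butyl member and a synchronicity of 1.00 at the transition state of the ethoxy member.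

I come back to the two members I set side by side among the barriers. The group still stands one bond from C7. At the transition state of the tert-butyl member, C7-N2 and N10-C3 are about equally far along. The oxygen-joined member gets the closing look, and N10-C3 and C7-N2 are about equally far along at the transition state of the ethoxy member.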